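The reactant is an open chain in which a protonated nitrogen is double-bonded to a terminal carbon that carries one hydrogen and the formal negative charge; the nitrogen also holds a carbon bearing two vinyl groups. The product is an imine whose carbon is joined through a methylene group to a conjugated diene. The labelled reaction is `[H]/[C-:9]=[NH+:4]/[CH:8](C=C)[CH:7]=[CH2:6]>>[H]/[N:4]=[CH:9]/[CH2:6]/[CH:7]=[CH:8]/C=C`. C9-C6 forms and C8-N4 breaks.

The Wiberg bond orders (IAO basis, at B3LYP-D3(BJ)/def2-SVP) of the bonds that change, each at the reactant end of the path, at the transition state and at the product end: C9-C6 0.01, 0.24, 1.01; C8-N4 0.95, 0.47, 0.00; C7-C6 1.98, 1.66, 1.03; C8-C7 1.00, 1.25, 1.86. C8-N4 is the single bond from the nitrogen to the carbon that bears both vinyl groups, and C9-C6 joins the terminal carbon next to nitrogen with the methylene end of one vinyl group. In the calculation, of the bonds that form or break, C8-N4, which breaks, has come furthest at the transition state, 51% of its change in bond order, and C9-C6, which forms, least, 23%. Over the bonds that form or break (C9-C6 and C8-N4), and not over those that only change their order, the synchronicity at the transition state comes to 0.63; at 1 all of them would have gone through the same share of their change in bond order.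

The IAO charges on the labelled atoms, at B3LYP-D3(BJ)/def2-SVP, in e, again at the reactant end of the path, the transition state and the product end: C9 -0.31, -0.18, 0.06; C6 -0.28, -0.24, -0.26; C7 -0.13, -0.18, -0.11; C8 -0.01, -0.06, -0.15; N4 -0.16, -0.23, -0.42. C9 is the carbon drawn with the formal negative charge in the reactant, bonded there to N4 and one hydrogen; in the product it is the imine carbon, bonded to N4, to C6 and to that hydrogen. The computed charges show that among the labelled atoms C9 has become more positive by 0.13 e on the way to the transition state, more than any other. Most of the shift in charge on the labelled atoms comes after the transition state. For the passage from the nitrogen-bound divinyl carbon to the diene chain, the calculation gives a 25.2 kcal/mol barrier in electronic energy above the minimum at the reactant end of the path at ωB97M-V/def2-TZVP//B3LYP-D3(BJ)/def2-SVP in the gas phase.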